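Notes to self, reading straight off the drawing. The alkyne `[CH:8]#[C:9]c1cccc(Cl)c1` is terminal: C8 carries one hydrogen, and C9 carries a benzene ring with a chlorine meta to the triple bond. The sulfenic acid `C[S:3][OH:6]` has a methyl group on S3, with O6 bound to S3 and H6 bound to O6. With labels on the reacting atoms, the whole step reads `Clc1cccc([C:9]#[CH:8])c1.C[S:3][OH:6]>>C[S@:3]([C:9](c1cccc(Cl)c1)=[CH2:8])=[O:6]`. As drawn, from left to right, this step is a syn addition of a sulfenic acid to an alkyne over five centres, giving the vinyl sulfoxide.

Three drawn bonds are at stake, plus the alkyne link itself and the S3-O6 bond. The O6-H6 bond breaks. The C8-H6 bond forms, at the terminal carbon. The C9-S3 bond forms, at the ring-bearing carbon. The C8-C9 triple bond drops to a double bond. The product is `[CH2:8]=[C:9](c1cccc(Cl)c1)[S@@:3](C)=[O:6]`. C8 is now a methylene end, with the former H6 as one of its two hydrogens. C9 bears the ring and the sulfur. S3 now has three carbon or oxygen neighbours: the methyl group, C9 and O6. O6 has lost its hydrogen and is drawn doubly bound to sulfur, and S3 is drawn as a stereocentre.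

Both barriers count from the separated molecules, at B3LYP-D3(BJ)/def2-SVP in the gas phase, with geometries and harmonic frequencies of that level; in this class two molecules meet at the saddle point. No vibration is ever at rest; what all of them keep at absolute zero is the zero-point energy, and its change enters the barrier. A correction of -1.7 kcal/mol leads from this step's barrier of 6.2 kcal/mol in electronic energy to 4.5 kcal/mol with zero-point energy. 338 steps of the class are counted: their median correction is -1.3 kcal/mol, and four of five run from -1.6 kcal/mol to -0.7 kcal/mol; this step's correction lies under that range. Once 1.3 kcal/mol was taken off, the electronic barrier came within the margin, 0.6 kcal/mol, of the barrier with zero-point energy in at least four of five counted steps; estimate a further step likewise. What the median correction gives here, 4.9 kcal/mol, misses the computed 4.5 kcal/mol by 0.4 kcal/mol: inside the margin; the margin is the longer of that range's two sides from the median, so a step beyond the end nearer the median can still lie inside it.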